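`C/[N:6]=[CH:9]/[CH:5]=[CH:8]\[O:2][C:4](=O)c1ccncc1`

Start with what is attached where. In the reactant N6 carries a methyl group and a double bond to C9, and C4 is a carbonyl carbon bearing a pyridine ring, joined through the ring carbon opposite the ring nitrogen, with a single bond to O2. The reaction as drawn: `C/[N:6]=[CH:9]/[CH:5]=[CH:8]\[O:2][C:4](=O)c1ccncc1>>C[N:6](/[CH:9]=[CH:5]\[CH:8]=[O:2])[C:4](=O)c1ccncc1`. The step drawn here, read from left to right, is a 1,5-shift of an acyl group from oxygen to nitrogen.

Left side: one open chain, an imine at one end and an enol ester at the other, with the atoms running N6, C9, C5, C8, O2 and the acyl carbon C4 hanging on O2. C9, C5 and C8 each carry one hydrogen. Right side: an amide at one end of the chain and an aldehyde at the other. In this molecule N6 has three partners: the methyl group, C9 and C4. O2 has C8 as its one partner and is the aldehyde oxygen. On the product side N6-C4 is the new bond, and O2-C4 is gone. Along the chain, N6-C9 drops to a single bond and C9-C5 rises to a double bond. C5-C8 drops to a single bond and C8-O2 rises to a double bond.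

By reaction energy is meant the difference between the reactant and the product, each at its lowest located minimum; the comparison is of electronic energies in the gas phase; one set of geometries, optimised at B3LYP-D3(BJ)/def2-SVP, serves both levels. From B3LYP/def2-SVP to B3LYP-D3(BJ)/def2-SVP this step's reaction energy goes from -2.7 kcal/mol to -6.5 kcal/mol: a shift of -3.8 kcal/mol. Among the 156 steps counted for this class, the shift has its median at -2.9 kcal/mol; -5.6 kcal/mol to -1.0 kcal/mol holds eight of ten; among those counted, this step lies inside that span. As to a further step of the class, take 2.9 kcal/mol off the value at B3LYP/def2-SVP, and the result estimates its reaction energy at B3LYP-D3(BJ)/def2-SVP, with a margin of 2.7 kcal/mol, as far as that span reaches from the median; it is the shift's spread that the margin measures: how near either level comes to the true value is another matter. Worked on this step, -2.7 kcal/mol less 2.9 kcal/mol makes -5.6 kcal/mol; the value computed at B3LYP-D3(BJ)/def2-SVP is -6.5 kcal/mol, a gap of 0.9 kcal/mol, inside the margin.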